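The forecaster could see the drawn structures, the list of bonds that change, and the method to be used. No energy, no length and no bond order was available to it. The open-chain starting material is `N/[CH:3]=[C:1](\N)C[N:9]=[O:4]`, and the product is `N[CH:3]1[O:4][N:9]2C[C:1]21N`. In the starting material a carbon-carbon double bond joins C1 and C3, and each of these carbons carries an amino group. C1 also carries a methylene group, and that methylene bears the nitroso group with N9 and O4. Two bonds form in this step. C1-N9 closes a three-membered ring made of C1, the methylene carbon and N9. C3-O4 closes a four-membered ring made of C3, O4, N9 and C1. The two small rings of the product share the C1-N9 edge.

The forecaster reasoned that the two amino groups make the alkene a strong nucleophile and that the nitroso nitrogen is a good electrophilic end. It therefore expected the approach of N9 to C1 to be the driving bond, so that this contact should be the tighter of the two at the saddle point. The forecaster thought that oxygen is a weaker partner for carbon and that C3-O4 should still be long there. The forecaster argued that paying for two small rings at once should push the transition state late along the path, with both contacts expected to be inside van der Waals distance. The forecaster concluded that the cost of building the two rings would outweigh the help from the push-pull pairing, so that the barrier should be high.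

Now to the optimised saddle point, where the reacting atoms form a ring of four. The geometry there has C1-N9 measuring 1.48 Å at the transition state, and the same bond appears as C1-N9 measuring 1.48 Å at the product end of the path. On this nitrogen contact, the blind forecast of 1.85 Å for C1-N9 at the transition state came out 0.37 Å too long. The oxygen end of the nitroso group is the next thing to look at. The calculation finds C3-O4 measuring 2.33 Å, against C3-O4 measuring 1.47 Å at the product end of the path. The blind forecast of 2.00 Å for C3-O4 at the transition state came out 0.33 Å too short.

Lengths are one gauge of how far a bond has come, and bond orders are another. A note on definitions: bond orders are Wiberg bond orders in the IAO basis and charges are IAO charges, at B3LYP-D3(BJ)/def2-SVP. By that gauge, C1-N9 has made 94% of its change in bond order at the transition state, while C3-O4 has made 19% of its change in bond order. The other two edges of the ring show C1-C3 with a bond order of 1.03 and N9-O4 with a bond order of 1.03. Oxygen carries a charge of -0.24 e on O4 at the reactant end of the path and a charge of -0.70 e on O4 at the transition state. Averaged over both new bonds, the two forming bonds have made 57% of their change in bond order on average. As to where the saddle point lies along the path, the blind forecast that the transition state would be late does not hold: the saddle point is central.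

What remains is the height of the climb. For the energies, what follows is electronic energy at ωB97M-V/def2-TZVP on geometries from B3LYP-D3(BJ)/def2-SVP in the gas phase wherever nothing else is named, with each barrier counted from the minimum at the reactant end of the path. The product end of the path comes with an 11.0 kcal/mol reaction energy in electronic energy between the minima at the two ends of the path at ωB97M-V/def2-TZVP//B3LYP-D3(BJ)/def2-SVP in the gas phase. The cheapest method, used for the geometries, yields a 52.8 kcal/mol barrier in electronic energy above the minimum at the reactant end of the path at B3LYP-D3(BJ)/def2-SVP in the gas phase. A second functional returns a 48.2 kcal/mol barrier in electronic energy above the minimum at the reactant end of the path at M06-2X/def2-TZVP//B3LYP-D3(BJ)/def2-SVP in the gas phase. The reference method arrives at a 49.3 kcal/mol barrier in electronic energy above the minimum at the reactant end of the path at ωB97M-V/def2-TZVP//B3LYP-D3(BJ)/def2-SVP in the gas phase. Against that figure, the blind forecast of 45.0 kcal/mol for the barrier in electronic energy above the minimum at the reactant end of the path at ωB97M-V/def2-TZVP//B3LYP-D3(BJ)/def2-SVP in the gas phase came out 4.3 kcal/mol too low.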